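`C=[C:9](C)[C:6](=O)[O:8][CH:1]=O`

Two carbonyl carbons, C6 and C1, sit on the oxygen O8 of the reactant, a mixed anhydride, in `C=[C:9](C)[C:6](=O)[O:8][CH:1]=O>>C=[C:9](C)[CH:1]=O.O=[C:6]=[O:8]`. In this step a carbon-carbon bond forms, a carbon-carbon bond breaks, a carbon-oxygen bond breaks and a carbon-oxygen single bond becomes a double bond; the steps of its class, steps that start from one molecule, taken from two public data sets and computed anew, all share this pattern of bonds between the same elements. The class takes in which changing bonds share an atom and leaves out all else in a structure; in size the members go up to 10 non-hydrogen atoms. C1 is a formyl carbon: it bears one hydrogen, a doubly bonded oxygen and O8. C6 bears its own doubly bonded oxygen, O8 and C9. C9 is an alkene carbon that carries a methyl group and a double bond to a methylene end, and it stands next to C6. The one hydrogen among the reacting atoms is the one on C1. The reacting atoms C9, C6, O8 and C1 make up a chain in the reactant, and its ends C9 and C1 are unbonded. At the saddle point these atoms form a ring of four atoms. The two outer bonds of the chain, C6-C9 and C1-O8, break; C6-O8, the bond between them, rises to a double bond; and the new bond C9-C1 forms. Two molecules result: carbon dioxide, in which C6 bears two doubly bonded oxygens, one of them O8, and an unsaturated aldehyde, in which C1 now bears C9 in place of O8. Measured from the minimum at the reactant end of the path, the two barriers share one level, B3LYP-D3(BJ)/def2-SVP in the gas phase, which also gave geometries and harmonic frequencies; in this class one molecule passes through the saddle point. At absolute zero the vibrations still hold energy, the zero-point energy; its change up to the saddle point corrects the electronic barrier. With zero-point energy the barrier of this step reads 56.4 kcal/mol, in electronic energy 58.4 kcal/mol: they differ by the correction, -2.0 kcal/mol. 101 steps counted for the class: a median correction of -3.2 kcal/mol, four in five between -4.4 kcal/mol and -2.2 kcal/mol; this step's correction lies over that range. For a further step of the class: its electronic barrier less 3.2 kcal/mol, margin 1.2 kcal/mol: enough in at least four of five counted steps. Here: 58.4 kcal/mol less 3.2 kcal/mol leaves 55.2 kcal/mol, against 56.4 kcal/mol computed: 1.2 kcal/mol apart, inside the margin; the margin is the longer of that range's two sides from the median, so a step beyond the end nearer the median can still lie inside it.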